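`CC(=O)N[CH2:5][CH2:4][S@@:2](C)=[O:3]`

The bonds to be made and broken, H5-O3 on the one hand, H5-C5 and C4-S2 on the other, stand in this drawing: `CC(=O)N[CH2:5][CH2:4][S@@:2](C)=[O:3]>>CC(=O)N[CH:5]=[CH2:4].C[S:2][OH:3]`. As drawn, from left to right, this step is a sulfoxide syn elimination.

The reactant, `CC(=O)N[CH2:5][CH2:4][S@@:2](C)=[O:3]`, is one open-chain molecule with an acetyl group on nitrogen at one end and a sulfoxide at the other, joined by a chain of two carbons. C5 is the carbon on nitrogen. Besides nitrogen and C4 it bears two hydrogens, and H5 is one of them. C4 is a methylene group joined to C5 and to sulfur, S2. S2 carries a methyl group and O3, with a double bond drawn to O3, and S2 is a stereocentre as drawn. The nitrogen also bears a hydrogen of its own. The acetyl group and the methyl group on sulfur have no labelled bond that changes, and no formal charge is drawn on either side of the reaction.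

The named atoms make an unbroken chain: H5 on C5, C5 on C4, C4 on S2, S2 on O3. One bond forms, H5-O3, at the oxygen end of that chain. Two bonds break: H5-C5, which takes H5 off carbon, and C4-S2, which cuts the molecule in two. C5-C4 rises to a double bond, and that double bond is what is new in `[CH2:4]=[CH:5]NC(C)=O`, where C5 bears nitrogen and one hydrogen and C4 is a methylene end. What is new in `C[S:2][OH:3]` is the former H5 on O3, with S2 now bearing only the methyl group and O3, through single bonds as drawn.

B3LYP-D3(BJ)/def2-SVP, gas phase, for energies, geometries and harmonic frequencies alike; in this class one molecule passes through the saddle point, and both barriers count from the reactant at its lowest located minimum. Added here is the change in zero-point energy, the energy that a molecule's vibrations keep even at absolute zero. This reaction's barrier: 27.9 kcal/mol in electronic energy, 23.9 kcal/mol with zero-point energy; the correction is -4.0 kcal/mol. Over 66 counted reactions of the class: a median of -4.0 kcal/mol, -4.3 kcal/mol to -3.6 kcal/mol for four in five. What to try on a further reaction of the class: take off 4.0 kcal/mol, allow a margin of 0.4 kcal/mol; at least four cases in five stayed inside that. For this reaction the median correction gives 23.9 kcal/mol, the computed barrier 23.9 kcal/mol: a gap of 0.0 kcal/mol, inside the margin.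

How often such an estimate holds was counted on some computed cases of the class; for further cases it may hold less often.

Oxidised sulfur needs a larger basis than def2-SVP. B3LYP-D3(BJ)/def2-SVP puts this step's electronic barrier too low: on the same geometries ωB97M-V/def2-TZVP gives 39.9 kcal/mol.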